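`[Au+:4]<-1(<-[C:3](#[C:1]1C)c1cc(C(=O)N/N=C/c2coc3cc(O)ccc3c2=O)ccc1[NH2:5])<-[P:2](C)(C(C)(C)C)C(C)(C)C`

The organic partner is an aniline with N5 as its amine; the ring carbon beside the amine carbon carries a propynyl group, held side-on on Au4 through C3 and C1, and an acyl hydrazone para to N5 leads to a hydroxychromone. The step reads `[Au+:4]<-1(<-[C:3](#[C:1]1C)c1cc(C(=O)N/N=C/c2coc3cc(O)ccc3c2=O)ccc1[NH2:5])<-[P:2](C)(C(C)(C)C)C(C)(C)C>>[Au:4](<-[P:2](C(C)(C)C)(C(C)(C)C)C)[C:3]1c2c([NH2+:5][C:1]=1C)ccc(C(N/N=C/c1coc3c(c1=O)ccc(c3)O)=O)c2`. In the starting complex Au4 bears di-tert-butylmethylphosphine. What happens here is the attack of an ortho heteroatom on an aryl alkyne bound to gold. By the drawing, C1-N5 forms while Au4-C1 breaks. Both energies and geometries rest on OrbMol v2 (a neural network potential). The whole bears one positive charge in all, and the counterion was left out.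

The forecaster saw the structures, the type of step, the method and a remark on the start, but no number. The forecaster took the phosphine as a strong donor that stayed linear and remote from the forming ring, tuning the activation of the alkyne and little else. It pictured gold slipped towards C3, leaving C1, with its methyl group, the more cationic carbon and ready for attack. It judged N5 a weak nucleophile, its lone pair shared with the ring and drained further by the para acyl group. The forecaster also judged the closure awkward, with N5 having to reach C1 across a rigid framework while the alkyne bent at both carbons, and it reasoned that this argued for a moderate barrier. It expected the new carbon-nitrogen and gold-vinyl bonds to make the step downhill, yet it reasoned that with no base the charge stayed on a tetrahedral ammonium nitrogen that had given up its aniline conjugation and the aromatic gain of a true indole, which limited the driving force. It placed the saddle point central to slightly late, with gold moving towards a sigma bond on C3.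

OrbMol v2 was fitted to ωB97M-V/def2-TZVPD; a small network taught at this level on similar steps corrected its electronic energies. The electronic energies hold no zero-point energy. Barriers count from the starting form, in gas-phase electronic energy. The path makes a climb of 20.4 kcal/mol to the saddle point. The path was traced from a single initial conformer. The step ends 1.3 kcal/mol above its start. Only this step of the cycle was calculated.

The geometry comes next. At the top of the barrier C1-N5 is 2.31 Å, in the final form 1.52 Å. At the top of the barrier Au4-C1 stands at 2.78 Å; it is 2.32 Å in the starting form and 3.08 Å in the final form. Au4-C3 is 2.32 Å in the starting form, 2.11 Å at the top of the barrier and 2.07 Å in the final form. At the top of the barrier C3-C1 reads 1.26 Å; it is 1.22 Å in the starting form and 1.33 Å in the final form. The angle Au4-C3-C1 runs from 75° through 109° at the top of the barrier to 129°. At the top of the barrier the angle P2-Au4-C3 is 172°, in the final form 177°. The end of the drawing has Au4 bonded to P2 and C3, and N5 as a ring ammonium bonded to C1 and to an aryl carbon.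

Now the forecast, set beside these figures. The forecast of 13.0 kcal/mol for the barrier was 7.4 kcal/mol too low. The guess of -7.0 kcal/mol for end minus start turned out 8.3 kcal/mol too low. On C1-N5 in the transition structure the forecaster said 2.00 Å, which is 0.31 Å too short. On Au4-C1 at the saddle point the forecaster gave 2.80 Å, which is 0.02 Å too long.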